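`C[Si](C)(C)C[C@@H:7]1[CH:5]=[CH:3][CH:1]=[CH:6]1`

What happens to the atoms in this step, and what do I allow for on the barrier of a next step of the same class?

Let us take it slowly, beginning with the groups. The reactant has one substituent, a trimethylsilylmethyl group: a silicon atom carrying three methyl groups, tied through a methylene to the ring. That group stands on C7, and C7 also carries H7, so C7 is the one saturated carbon of the ring. Its two neighbours in the ring are C5 and C6, and each of them bears one hydrogen and no substituent. The whole reaction as drawn is `C[Si](C)(C)C[C@@H:7]1[CH:5]=[CH:3][CH:1]=[CH:6]1>>C[Si](C)(C)C[C:7]1=[CH:5][CH:3]=[CH:1][CH2:6]1`.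

As drawn, from left to right, this step is a [1,5]-sigmatropic hydrogen shift.

Now count what the drawing holds. The ring of the reactant has five carbon atoms and two double bonds. In labels, those double bonds are C5-C3 and C1-C6, and the single bond C3-C1 joins them. The atom that changes its partner is H7: the H7-C7 bond breaks, and the H7-C6 bond forms, so the hydrogen ends up on the neighbouring ring carbon. Four ring bonds change their order as well. C7-C5 rises to a double bond, C3-C1 rises to a double bond, C5-C3 drops to a single bond, and C1-C6 drops to a single bond. No bond of the trimethylsilylmethyl group changes. New in the product: C7 carries the substituent and no hydrogen, and C6 is the saturated carbon, with two hydrogens, the former H7 among them.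

Counted from the reactant at its lowest located minimum: electronic energies, gas phase, geometries from B3LYP-D3(BJ)/def2-SVP throughout. From B3LYP/def2-SVP to B3LYP-D3(BJ)/def2-SVP this step's barrier goes from 21.2 kcal/mol to 22.5 kcal/mol: by +1.3 kcal/mol. The 502 steps of its class computed alike show -1.2 kcal/mol in the median for that change, eight of ten between -2.9 kcal/mol and +0.6 kcal/mol: this step lies over the upper end of that span. The barrier at B3LYP/def2-SVP with the class's median added came within 1.8 kcal/mol of the barrier at B3LYP-D3(BJ)/def2-SVP in eight of ten or more of these steps: allow for as much on a next step of the class. Tried on this step: 20.0 kcal/mol expected, 22.5 kcal/mol found at B3LYP-D3(BJ)/def2-SVP: off by 2.5 kcal/mol, outside the allowance.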